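Which bonds have to change in `C[Se@:2]([CH2:9][C:6](c1ccco1)=[CH2:8])=[O:4]>>C[Se:2][O:4][CH2:8][C:6](c1ccco1)=[CH2:9]`? C8-O4 has to form and C9-Se2 has to break. Reading the drawing further, C6-C9 rises to a double bond, C8-C6 drops to a single bond, and Se2-O4 drops to a single bond. The step drawn here, read from left to right, is a [2,3]-sigmatropic rearrangement of an allylic sulfoxide or selenoxide (the Mislow-Evans type).

What has to be known about the structures behind any energy of this step? The saddle point and the minima on both sides were optimised at B3LYP-D3(BJ)/def2-SVP, and at that saddle point the reacting atoms Se2, O4, C8, C6 and C9 form a ring of five atoms. Each other level below is a single point on those structures. So three questions stand open. How high is the barrier at each level? Where does the product stand against the reactant at each level? How far does each barrier lie from the value at the geometry's own level?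

And what exactly is being counted? Unless something else is named, an energy here is an electronic energy at B3LYP-D3(BJ)/def2-SVP in the gas phase and a barrier is counted from the reactant at its lowest located minimum. The starting point is the geometry's own level, which shows a 9.2 kcal/mol barrier at B3LYP-D3(BJ)/def2-SVP in the gas phase, in electronic energy, above the reactant at its lowest located minimum. A first single point supplies a 10.0 kcal/mol barrier at B3LYP/def2-SVP//B3LYP-D3(BJ)/def2-SVP in the gas phase, in electronic energy, above the reactant at its lowest located minimum. What does a second basis set bring? The next single point shows a 10.0 kcal/mol barrier at B3LYP/6-31G(d)//B3LYP-D3(BJ)/def2-SVP in the gas phase, in electronic energy, above the reactant at its lowest located minimum. The third single point brings a 9.2 kcal/mol barrier at B3LYP-D3(BJ)/6-31G(d)//B3LYP-D3(BJ)/def2-SVP in the gas phase, in electronic energy, above the reactant at its lowest located minimum. A different functional is the next test, and it returns an 11.3 kcal/mol barrier at PBE0-D3(BJ)/def2-SVP//B3LYP-D3(BJ)/def2-SVP in the gas phase, in electronic energy, above the reactant at its lowest located minimum. The fifth single point yields a 13.1 kcal/mol barrier at M06-2X/6-31G(d)//B3LYP-D3(BJ)/def2-SVP in the gas phase, in electronic energy, above the reactant at its lowest located minimum.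

Now the other end of the step: where does the product `C=C(CO[Se]C)c1ccco1` stand? The geometry's own level has a reaction energy of -19.6 kcal/mol at B3LYP-D3(BJ)/def2-SVP in the gas phase, in electronic energy, between the reactant and the product, each at its lowest located minimum. Next come a reaction energy of -20.7 kcal/mol at B3LYP/def2-SVP//B3LYP-D3(BJ)/def2-SVP in the gas phase, in electronic energy, between the reactant and the product, each at its lowest located minimum and a reaction energy of -20.5 kcal/mol at B3LYP/6-31G(d)//B3LYP-D3(BJ)/def2-SVP in the gas phase, in electronic energy, between the reactant and the product, each at its lowest located minimum. Then stand a reaction energy of -19.4 kcal/mol at B3LYP-D3(BJ)/6-31G(d)//B3LYP-D3(BJ)/def2-SVP in the gas phase, in electronic energy, between the reactant and the product, each at its lowest located minimum and a reaction energy of -18.8 kcal/mol at PBE0-D3(BJ)/def2-SVP//B3LYP-D3(BJ)/def2-SVP in the gas phase, in electronic energy, between the reactant and the product, each at its lowest located minimum. The series ends with a reaction energy of -24.5 kcal/mol at M06-2X/6-31G(d)//B3LYP-D3(BJ)/def2-SVP in the gas phase, in electronic energy, between the reactant and the product, each at its lowest located minimum.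

That leaves the distance between each barrier and the value at the geometry's own level. In the order already taken, from B3LYP-D3(BJ)/def2-SVP to B3LYP/def2-SVP//B3LYP-D3(BJ)/def2-SVP the barrier, counted from the reactant at its lowest located minimum, moves by 0.8 kcal/mol: the two values count as about the same; both barriers are in electronic energy in the gas phase. Measured the same way, from B3LYP-D3(BJ)/def2-SVP to B3LYP/6-31G(d)//B3LYP-D3(BJ)/def2-SVP the barrier, counted from the reactant at its lowest located minimum, moves by 0.8 kcal/mol: the two values count as about the same; both barriers are in electronic energy in the gas phase. With the third single point, from B3LYP-D3(BJ)/def2-SVP to B3LYP-D3(BJ)/6-31G(d)//B3LYP-D3(BJ)/def2-SVP the barrier, counted from the reactant at its lowest located minimum, moves by 0.0 kcal/mol: the two values count as about the same; both barriers are in electronic energy in the gas phase. For the fourth, from B3LYP-D3(BJ)/def2-SVP to PBE0-D3(BJ)/def2-SVP//B3LYP-D3(BJ)/def2-SVP the barrier, counted from the reactant at its lowest located minimum, rises by 2.1 kcal/mol; both barriers are in electronic energy in the gas phase. And for the fifth, from B3LYP-D3(BJ)/def2-SVP to M06-2X/6-31G(d)//B3LYP-D3(BJ)/def2-SVP the barrier, counted from the reactant at its lowest located minimum, rises by 3.9 kcal/mol; both barriers are in electronic energy in the gas phase. Outside that comparison, ωB97M-V/def2-TZVP, which benchmarks usually find more accurate, gives this step a reaction energy of -15.8 kcal/mol on the same geometries.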